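Step as drawn: `[CH:4](CN(C(/C=C/c1ccc(c(O)c1)O)=O)c1[c:1]c(C(C)(C)C)ccc1O)=[CH2:3]>>c1c(c(cc(c1)/C=C/C(=O)N1c2[c:1]([CH2:3][CH:4]C1)c(ccc2O)C(C)(C)C)O)O`. Groups on the reacting atoms come up for reading here. C1 is the ring carbon with the open valence. One of its ring neighbours carries the tert-butyl group, and the other carries the nitrogen. That nitrogen holds the allyl group and an acyl group, whose alkene runs to a second ring with two hydroxyl groups. The ring bearing C1 has one hydroxyl group of its own, next to the carbon with nitrogen. The allyl group finishes in C4 and the terminal C3, joined by a double bond.

What happens here is an attack of an aryl radical on an allyl group that makes a six-membered ring.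

What changes in the drawing: C3-C1 forms, and C3-C4 drops to a single bond. The new ring runs through C1, the ring carbon bearing nitrogen, the nitrogen, the methylene carbon, C4 and C3. In the product the open valence sits on C4.

Open questions. How far apart are C3 and C1 at the transition state? How much has C3-C4 stretched there? How high is the climb, and where does the step finish?

The transition state has C3-C1 of length 2.29 Å at the saddle and C3-C4 at 1.35 Å at the transition state. Beside those stand C3-C4 at 1.32 Å at the path's reactant end and C3-C4 at 1.49 Å at the path's product end. The new bond comes out as C3-C1 at 1.52 Å at the end of the path.

Now the heights. Note to self: the scale is gas-phase electronic energy, from the minimum at the start of the path. Both geometries and energies rest on OrbMol v2 (a neural network potential). For closing this ring, the computation finds a 5.3 kcal/mol barrier. The step finishes with a reaction energy that comes to -32.5 kcal/mol between the two end minima. One starting conformer underlies the barrier. The potential approximates ωB97M-V with def2-TZVPD.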